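Notes to self on this pair. Same in both reactions: the small partner `C#[N+][NH-]`, the alkyne end it meets, and the ring that comes out. The trifluoromethyl case as drawn is `[CH:7]#[N+:8][NH-:9].FC(F)(F)c1ccc(C[C:1]#[CH:4])cc1>>FC(F)(F)c1ccc(C[c:1]2[nH:9][n:8][cH:7][cH:4]2)cc1`, and the other one is `[CH:7]#[N+:8][NH-:9].c1ccc(CC[C:1]#[CH:4])cc1>>c1ccc(CC[c:1]2[nH:9][n:8][cH:7][cH:4]2)cc1`.

Reading the labels: C7-C4 forms at the terminal alkyne carbon, and N9-C1 forms at the internal one. Two bonds form, and the ring of the product holds five atoms: C1, C4, C7, N8 and N9. C4-C1 and C7-N8 start as triple bonds and end as aromatic bonds inside that ring.

What differs is the group on the methylene carbon attached to C1: the 4-(trifluoromethyl)phenyl group in one member, the benzyl group in the other. That methylene carbon sits next to C1, an atom that gains a bond. The varied group lies one atom further out, and no reacting atom carries it.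

Open questions. What does the swap do to the barrier? Does N9-C1, the new bond closest to the swap, come along differently from C7-C4? Do the charges on the reacting atoms shift? Where does the step end?

Barrier now. Energies are given in electronic energy at ωB97M-V/def2-TZVP//B3LYP-D3(BJ)/def2-SVP in the gas phase and a barrier is counted from the complex of the two partners, unless something else is named. The calculation gives a 13.4 kcal/mol barrier in electronic energy above the complex of the two partners at ωB97M-V/def2-TZVP//B3LYP-D3(BJ)/def2-SVP in the gas phase for the benzyl member. Beside it stands a 12.4 kcal/mol barrier in electronic energy above the complex of the two partners at ωB97M-V/def2-TZVP//B3LYP-D3(BJ)/def2-SVP in the gas phase for the 4-(trifluoromethyl)phenyl member. Put as a difference, the barrier in electronic energy above the complex of the two partners at ωB97M-V/def2-TZVP//B3LYP-D3(BJ)/def2-SVP in the gas phase of the 4-(trifluoromethyl)phenyl member lies 1.1 kcal/mol below that of the benzyl member.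

On to the transition states, where the reacting atoms form a ring of five atoms in each member. The bond orders are of Wiberg's kind, in the IAO basis and the charges are IAO charges, at B3LYP-D3(BJ)/def2-SVP. Take N9-C1 and then C7-C4: how far has each come in the trifluoromethyl member? At the transition state of the 4-(trifluoromethyl)phenyl member, C7-C4 and N9-C1 are about equally far along. And in the benzyl member? At the transition state of the benzyl member, C7-C4 and N9-C1 are about equally far along.

Where on the path does the saddle point sit? The transition state is early in both members. Next, the progress of the forming bonds, the charges on the four carbon and nitrogen atoms that gain bonds, and the evenness of the change: the two members are about the same in the mean share of their change in bond order that the two forming bonds have made, the charge on C7, the charge on N9, the charge on C4, the charge on C1 and the synchronicity, all at the transition state.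

Where does each reaction end? The reaction energy in electronic energy between the minima at the two ends of the path at ωB97M-V/def2-TZVP//B3LYP-D3(BJ)/def2-SVP in the gas phase for the benzyl member, -106.3 kcal/mol, and that for the 4-(trifluoromethyl)phenyl member, -107.1 kcal/mol, are about the same.

One more pair of barriers to set beside the first two, from the calculation that supplied the geometries. The benzyl member has an 11.3 kcal/mol barrier in electronic energy above the complex of the two partners at B3LYP-D3(BJ)/def2-SVP in the gas phase for the benzyl member. Next to it comes a 10.6 kcal/mol barrier in electronic energy above the complex of the two partners at B3LYP-D3(BJ)/def2-SVP in the gas phase for the 4-(trifluoromethyl)phenyl member.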